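I read this the way I read any drawing at the start of a reaction: what is joined to what. On the left stands `C[O:7][C:6]Cl`. Its carbon C6 carries a chlorine and the oxygen O7, and O7 carries a methyl group, so C6 has two neighbours and nothing else. Beside it stands `Clc1ccccc1[SiH3:5]`, a benzene ring with a chlorine on one carbon and, on the next ring carbon, the silicon Si5 with its three hydrogens. One of those hydrogens is named H5. On the right stands `C[O:7][C@H:6](Cl)[SiH2:5]c1ccccc1Cl`.

As drawn, from left to right, this step is an insertion of a singlet carbene into the Si-H bond of a hydrosilane.

Comparing the two sides, C6-Si5 forms, C6-H5 forms and Si5-H5 breaks: two new bonds at C6, one lost at silicon. C6 goes from two neighbours to four, namely O7, the chlorine, Si5 and H5. Si5 starts with four neighbours, the ring carbon and three hydrogens, and it ends with four too, the ring carbon, two hydrogens and C6. H5 has changed partner. The benzene ring and its chlorine are drawn alike on both sides. That much the drawing tells me; the height of the climb and the place of its top it leaves open.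

To put numbers on the climb I need the ground rules. What follows is electronic energy at B3LYP-D3(BJ)/def2-SVP in the gas phase, with each barrier counted from the complex of the two partners, wherever nothing else is named. For the bonds, the charges are IAO charges and the bond orders are of Wiberg's kind, in the IAO basis.

The atoms to watch are H5, Si5 and C6: the point at 51% of the stretch of the path in which the bonds change has an electronic energy at B3LYP-D3(BJ)/def2-SVP in the gas phase of 11.6 kcal/mol above the complex of the two partners, with 2.86 Å for C6-Si5 (bond order 0.23), 1.48 Å for C6-H5 (0.32), 1.55 Å for Si5-H5 (0.63).

Where does the transition state lie? The transition state comes at 65% of the stretch of the path in which the bonds change.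

How high is that top of the climb? The calculation gives a 14.8 kcal/mol barrier at B3LYP-D3(BJ)/def2-SVP in the gas phase, in electronic energy, above the complex of the two partners. Beside it stands a 23.2 kcal/mol barrier at ωB97M-V/def2-TZVP//B3LYP-D3(BJ)/def2-SVP in the gas phase, in electronic energy, above the complex of the two partners.

How far have the three bonds C6-Si5, C6-H5 and Si5-H5 changed by then? At the transition state the three forming and breaking bonds stand, on average, at 66% of their change in bond order; under 40% counts as early and over 60% as late, so it is late; the per cent of the stretch measures something else, the place on the way. Along the path the bonds change in one stage.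

Then look at Si5-H5 and C6-H5 once more: the point at 74% of the stretch of the path in which the bonds change has an electronic energy at B3LYP-D3(BJ)/def2-SVP in the gas phase of 13.1 kcal/mol above the complex of the two partners, with 2.77 Å for C6-Si5 (bond order 0.60), 1.14 Å for C6-H5 (0.80), 2.09 Å for Si5-H5 (0.13).

From the point at 74% of that stretch the energy has 71.4 kcal/mol yet to fall to the minimum at the product end of the path. For the whole step the calculation finds a -58.3 kcal/mol reaction energy at B3LYP-D3(BJ)/def2-SVP in the gas phase, in electronic energy, between the minima at the two ends of the path.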